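The reactant `C/[CH:9]=[C:2](\O)[CH:8](O)[CH:4]=[CH2:3]` can be read from one end to the other. C9 carries H9 and a methyl group and is doubly bonded to C2. C2 carries a hydroxyl group and is singly bonded to C8. C8 carries the second hydroxyl group and is joined to C4, which is doubly bonded to the terminal methylene carbon C3.

Which bonds must change to give `C[C:9]#[C:2]O` and `O/[CH:8]=[CH:4]/[CH3:3]`? C3-H9 forms. H9-C9 breaks. C8-C2 breaks, so the molecule falls into two fragments. The six atoms H9, C9, C2, C8, C4 and C3 make up the ring of the transition state. In the drawn products C9 and C2 share a triple bond, C8 and C4 share a double bond, and C3 and C4 are left with a single bond.

What would one expect from these structures alone? The forecaster reasoned that a carbon-carbon single bond is given up and that the hydrogen must leave a trigonal carbon. It reasoned that the hydroxyl group on an alkyne carbon makes an unstable fragment, so the products should lie above the reactant and the barrier should be high. A transition state that resembles the products was therefore expected. The forecaster thought that the hydrogen transfer is the electronically easier part, so C3-H9 should change before C8-C2. The forecaster pictured one continuous motion through a single transition state, and it expected no plateau on the way.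

Two conventions are needed for the walk along the path. On energies: unless something else is named, an energy here is an electronic energy at B3LYP-D3(BJ)/def2-SVP in the gas phase, and a barrier is counted from the minimum at the reactant end of the path. On the bonds: charges are IAO charges and bond orders are Wiberg bond orders in the IAO basis.

Where do the three bonds stand in the opening part of the stretch? The distance between H9 and the methylene carbon and the length of the bond between the two hydroxyl-bearing carbons are the things to look at: 26% into the stretch of the path in which the bonds change, the electronic energy at B3LYP-D3(BJ)/def2-SVP in the gas phase stands at 39.8 kcal/mol above the minimum at the reactant end of the path; C3-H9 is 1.79 Å long (bond order 0.07), H9-C9 is 1.09 Å long (0.85), C8-C2 is 1.83 Å long (0.80).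

How high is the top? The calculation gives a barrier of 67.9 kcal/mol in electronic energy above the minimum at the reactant end of the path at B3LYP-D3(BJ)/def2-SVP in the gas phase. With the second functional on the same geometry it gives a barrier of 75.9 kcal/mol in electronic energy above the minimum at the reactant end of the path at ωB97M-V/def2-TZVP//B3LYP-D3(BJ)/def2-SVP in the gas phase. On the height: the blind forecast of 52.0 kcal/mol for the barrier in electronic energy above the minimum at the reactant end of the path at B3LYP-D3(BJ)/def2-SVP in the gas phase came out 15.9 kcal/mol too low.

Where on the path does this top lie? By the calculation, the transition state lies at 61% of the stretch of the path in which the bonds change. On its position: the blind forecast that the transition state would be late holds: judged by how far the bond changes have come, the transition state is late.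

How do the bonds compare at the top? According to the calculation, at the transition state, H9-C9 and C3-H9 are about equally far along, and at the transition state, C8-C2 and H9-C9 are about equally far along.

What does the molecule look like beyond the top? The hydrogen and its two carbon partners are again the place to look, along with the gap between the separating fragments: 74% into the stretch of the path in which the bonds change, the electronic energy at B3LYP-D3(BJ)/def2-SVP in the gas phase stands at 63.3 kcal/mol above the minimum at the reactant end of the path; C3-H9 is 1.15 Å long (bond order 0.79), H9-C9 is 1.73 Å long (0.13), C8-C2 is 2.32 Å long (0.16).

Does one bond change ahead of the other? On the sequence: the blind forecast that C3-H9 would change before C8-C2 along the path has the numbers leaning against it: the bond orders put C8-C2 ahead in the opening part of the stretch, though it does not lead by enough on every measure for a firm call.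

Is there any pause along the way? On the shape of the path: the forecast that the path would run in one stage holds: along the path the bonds change in one stage.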